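`C[C:2]([CH3:3])=[CH:5]/[C:4](C)=[N:9]/c1ccccc1F>>C[C:2](=[CH2:3])/[CH:5]=[C:4](/C)[NH:9]c1ccccc1F`

`CCC/[N:9]=[C:4](\C)[CH:5]=[C:2](C)[CH3:3]>>CCC[NH:9]/[C:4](C)=[CH:5]\[C:2](C)=[CH2:3]`

Read from left to right, both reactions drawn here are of one class: each is a [1,5] sigmatropic shift of hydrogen from a methyl group, cis to the imine carbon and facing the lone pair of nitrogen, to the nitrogen of a 1-azadiene, giving a dienamine.

The single change between the two structures is the group on N9. The 2-fluorophenyl member carries a benzene ring there, with fluorine on the ring carbon next to the one bonded to N9, and the propyl member carries an unbranched chain of three carbons, bonded through its end carbon. The rest of the two molecules is drawn alike. In each reactant N9 is double-bonded to C4, C4 bears a methyl group and is joined to C5, and C5 is double-bonded to C2, which bears two methyl groups. One of those two methyl groups holds the reacting atoms C3 and H3. In both reactions the H3-N9 bond forms and the H3-C3 bond breaks. In the same step C3-C2 and C5-C4 each rise to a double bond, while C2-C5 and C4-N9 each drop to a single bond. The varied group stands directly on N9, an atom that gains a bond. Each product is a dienamine: N9 bears the former H3 and its own group and is singly bonded to C4, and C3 is a methylene end.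

Each structure is the one optimised at B3LYP-D3(BJ)/def2-SVP, whatever the level of its energy; the zero of both barriers is the reactant at its lowest located minimum; two barriers that lie 1.0 kcal/mol or less apart count as too close to call; all barriers here are electronic energies in the gas phase. The barriers at B3LYP-D3(BJ)/def2-SVP are 26.0 kcal/mol for the 2-fluorophenyl member and 23.6 kcal/mol for the propyl member, a gap of 2.4 kcal/mol with the propyl member as the lower. The 2-fluorophenyl member's barrier stands at 29.7 kcal/mol and the propyl member's at 27.6 kcal/mol at ωB97M-V/def2-TZVP; the gap is 2.1 kcal/mol, and the lower barrier is the propyl member's. The change from B3LYP-D3(BJ)/def2-SVP to ωB97M-V/def2-TZVP moves the 2-fluorophenyl member's barrier by +3.7 kcal/mol and the propyl member's by +4.0 kcal/mol; the gap between the two, counted as the propyl member's barrier less the 2-fluorophenyl member's, changes from -2.4 kcal/mol to -2.1 kcal/mol, by 0.3 kcal/mol. Over 188 counted pairs, made of 146 reactions of this class, 4.0 kcal/mol is the median size of a barrier's move and 0.3 kcal/mol that of a gap's; eight of ten gaps move by 0.8 kcal/mol or less; where the gap is called at B3LYP-D3(BJ)/def2-SVP, in 106 pairs, the order holds at ωB97M-V/def2-TZVP in 96, turns in none and is too close to call in 10; this pair is one of those counted. Where a further pair of the class comes in, the gap at B3LYP-D3(BJ)/def2-SVP carries over to ωB97M-V/def2-TZVP as it is, within 0.8 kcal/mol in eight cases of ten; a single barrier is another matter: its median move, 4.0 kcal/mol, is at least twice the gap's, 0.3 kcal/mol; how true either level is lies outside these numbers. Here the gap moves by 0.3 kcal/mol, which is within the allowance of 0.8 kcal/mol; and the order stands: the lower barrier is the propyl member's at B3LYP-D3(BJ)/def2-SVP and at ωB97M-V/def2-TZVP.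

How often such an estimate holds was counted on some computed cases of the class; for further cases it may hold less often.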